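The bonds to make and break can be read straight off the drawn reaction, `C[C:3](/[N:1]=[N:4]\[CH3:8])=[CH:6]\O>>C[C:3](=[N+:1]=[N-:4])[CH:6](O)[CH3:8]`: C8-C6 forms and C8-N4 breaks. That is the methyl group C8 moving from N4 over to C6. The skeleton between them has to rearrange as well: C3-C6 drops to a single bond, and C3-N1 rises to a double bond. The hydroxyl group stays on C6 and the other methyl group stays on C3. The product is a diazo compound, drawn with a formal plus charge on N1 and a formal minus charge on N4.

In the calculation, the reacting atoms at the saddle point form a ring of five atoms: C8, N4, N1, C3 and C6. The saddle point and the minima on both sides were optimised at B3LYP-D3(BJ)/def2-SVP, and each other level in this account is a single point on those geometries.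

For a chemist weighing up this step, the questions are plain. How high is the barrier to moving that methyl group? How much energy lies between the two ends of the path? And how far do those two numbers differ from one level to the next?

Unless something else is named, an energy here is an electronic energy at B3LYP-D3(BJ)/def2-SVP in the gas phase, and a barrier is counted from the minimum at the reactant end of the path. We begin with the level that supplied the geometries. Moving the methyl group costs a barrier of 48.5 kcal/mol in electronic energy above the minimum at the reactant end of the path at B3LYP-D3(BJ)/def2-SVP in the gas phase. The step as a whole comes with a reaction energy of -17.6 kcal/mol in electronic energy between the minima at the two ends of the path at B3LYP-D3(BJ)/def2-SVP in the gas phase.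

Next I take away the dispersion term and keep the same basis set. That single point shows a barrier of 49.4 kcal/mol in electronic energy above the minimum at the reactant end of the path at B3LYP/def2-SVP//B3LYP-D3(BJ)/def2-SVP in the gas phase. For the whole step it shows a reaction energy of -17.6 kcal/mol in electronic energy between the minima at the two ends of the path at B3LYP/def2-SVP//B3LYP-D3(BJ)/def2-SVP in the gas phase. At B3LYP-D3(BJ)/def2-SVP, in electronic energy, the D3(BJ) dispersion term moves the barrier, counted from the minimum at the reactant end of the path, by 0.9 kcal/mol, which counts as about the same.

Now come two levels that change both the functional and the basis set. On the structures already in hand, the step needs a barrier of 55.2 kcal/mol in electronic energy above the minimum at the reactant end of the path at M06-2X/def2-TZVP//B3LYP-D3(BJ)/def2-SVP in the gas phase. Its two ends are separated by a reaction energy of -17.2 kcal/mol in electronic energy between the minima at the two ends of the path at M06-2X/def2-TZVP//B3LYP-D3(BJ)/def2-SVP in the gas phase. Going from B3LYP-D3(BJ)/def2-SVP to M06-2X/def2-TZVP//B3LYP-D3(BJ)/def2-SVP, in electronic energy in the gas phase, raises the barrier, counted from the minimum at the reactant end of the path, by 6.7 kcal/mol.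

One single point remains. The methyl transfer now costs a barrier of 53.9 kcal/mol in electronic energy above the minimum at the reactant end of the path at ωB97M-V/def2-TZVP//B3LYP-D3(BJ)/def2-SVP in the gas phase. The whole step comes with a reaction energy of -16.3 kcal/mol in electronic energy between the minima at the two ends of the path at ωB97M-V/def2-TZVP//B3LYP-D3(BJ)/def2-SVP in the gas phase. Going from B3LYP-D3(BJ)/def2-SVP to ωB97M-V/def2-TZVP//B3LYP-D3(BJ)/def2-SVP, in electronic energy in the gas phase, raises the barrier, counted from the minimum at the reactant end of the path, by 5.4 kcal/mol.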